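Given `C[S:4]C(F)(F)F.CC(C)[C:9](=[O:3])[O:7][OH:2]>>C[S@@:4](C(F)(F)F)=[O:2].CC(C)[C:9]([OH:3])=[O:7]`, the forecaster thought the trifluoromethyl group on sulfur the key feature of the step. The step drawn here, read from left to right, is an oxidation of a sulfide or thiophene at sulfur by a peracid. Partner A is `C[S:4]C(F)(F)F`, which bears S4, and partner B is `CC(C)[C:9](=[O:3])[O:7][OH:2]`, which bears O2, O3, O7, H2 and C9. In partner A, S4 carries a methyl group and a trifluoromethyl group. In partner B, C9 bears an isopropyl group, a double bond to O3 and a single bond to O7; O7 is joined to O2, and O2 carries H2. As drawn, S4-O2 and H2-O3 form, and O2-H2 and O2-O7 break. Across the step, O7-C9 rises to a double bond and C9-O3 drops to a single bond.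

The forecaster reasoned that the trifluoromethyl group would draw electron density from sulfur and make its lone pair less available. An attack of that lone pair on the outer peroxide oxygen O2 should therefore cost more than with a plain sulfide. The isopropyl group on C9 was thought to weaken the peracid slightly as an electrophile. From these two effects the forecaster inferred a raised barrier. The forecaster pictured H2 moving behind the heavy atoms. At the transition state O2-H2 should be a normal hydroxyl bond with a slight lengthening. The O2-O7 bond should be clearly stretched and still unbroken. The forecaster argued that the poor sulfur nucleophile would demand extra stretching of that bond. The forecaster judged that heavy atoms on their way and a proton still in place would make a central transition state.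

Now the calculation. The path has a single stage, and the saddle point carries a single imaginary frequency of 370i cm-1. The hydroxyl bond of partner B comes first: the path opens with O2-H2 at 0.99 Å at the reactant end of the path and arrives at O2-H2 at 1.03 Å at the transition state. The forecast of 1.02 Å for O2-H2 is 0.01 Å shorter than the calculated value and counts as a hit. The computed peroxide bond runs from O2-O7 at 1.43 Å at the reactant end of the path to O2-O7 at 1.92 Å at the transition state. The forecast of 1.92 Å for O2-O7 is exactly the calculated value and counts as a hit. Of the two bonds being made, the optimised structure has S4-O2 at 2.02 Å and H2-O3 at 1.55 Å. For comparison, the path closes with S4-O2 at 1.52 Å at the product end of the path and H2-O3 at 1.00 Å.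

How far has each bond come? By bond order is meant the Wiberg bond order in the IAO basis, by charge the IAO charge, at B3LYP-D3(BJ)/def2-SVP. The bonds being made carry S4-O2 with a bond order of 0.52 at the transition state and H2-O3 with a bond order of 0.19. The bonds being broken stand with O2-H2 with a bond order of 0.67 and O2-O7 with a bond order of 0.43. Inside the carboxyl unit stand O7-C9 with a bond order of 1.38 and C9-O3 with a bond order of 1.53. S4-O2 has made 44% of its change in bond order, and H2-O3 has made 20% of its change in bond order. O2-H2 has made 16% of its change in bond order, and O2-O7 has made 56% of its change in bond order. On average the four forming and breaking bonds stand at 34% of their change in bond order. The blind forecast that the transition state would be central does not hold: the transition state is early. As for the sequence, along the path O2-O7 changes before H2-O3, and along the path H2-O3 and O2-H2 change together. What does the imaginary mode move? S4-O2 makes up 47% of the stretching of the four forming and breaking bonds in the imaginary mode, and O2-O7 makes up 45% of the stretching of the four forming and breaking bonds in the imaginary mode. The hydrogen contributes through two small terms: H2-O3 makes up 7% of the stretching of the four forming and breaking bonds in the imaginary mode, and O2-H2 makes up 2% of the stretching of the four forming and breaking bonds in the imaginary mode.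

Charge is the next question. Partner A has given up 0.50 e of charge at the transition state, and partner B has taken up 0.50 e of charge at the transition state. The path takes the sulfur atom from a charge of 0.12 e on S4 at the reactant end of the path to a charge of 0.49 e on S4 at the transition state. The outer peroxide oxygen goes from a charge of -0.34 e on O2 at the reactant end of the path to a charge of -0.49 e on O2 at the transition state. The inner one goes from a charge of -0.15 e on O7 at the reactant end of the path to a charge of -0.37 e on O7 at the transition state. The frontier orbitals of the separate partners give a further view of this flow. Partner A has the HOMO of partner A at -7.1 eV at B3LYP-D3(BJ)/def2-SVP, and partner B has the LUMO of partner B at -0.3 eV at B3LYP-D3(BJ)/def2-SVP. Between the two possible pairings, the gap from the HOMO of partner B to the LUMO of partner A at B3LYP-D3(BJ)/def2-SVP, 8.1 eV, is larger than the gap from the HOMO of partner A to the LUMO of partner B at B3LYP-D3(BJ)/def2-SVP, 6.8 eV.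

Energies come last. Barriers are counted from the complex of the two partners; unless something else is named they are given in electronic energy, in the gas phase, at ωB97M-V/def2-TZVP//B3LYP-D3(BJ)/def2-SVP. Bringing the partners into their transition-state shapes has its price: the electronic distortion energy of partner B at B3LYP-D3(BJ)/def2-SVP in the gas phase, 33.3 kcal/mol, is larger than that of partner A, 1.1 kcal/mol. Against that price stands an electronic interaction energy of -21.5 kcal/mol between the two distorted partners at the transition state at B3LYP-D3(BJ)/def2-SVP in the gas phase. The overall step comes out with a -42.4 kcal/mol reaction energy in electronic energy between the minima at the two ends of the path at ωB97M-V/def2-TZVP//B3LYP-D3(BJ)/def2-SVP in the gas phase. One figure for the climb is a barrier in electronic energy above the separated molecules at B3LYP-D3(BJ)/def2-SVP in the gas phase that comes to 13.0 kcal/mol. The final figure for the climb is a barrier in electronic energy above the complex of the two partners at ωB97M-V/def2-TZVP//B3LYP-D3(BJ)/def2-SVP in the gas phase that comes to 28.1 kcal/mol. The blind forecast of 22.0 kcal/mol for the barrier in electronic energy above the complex of the two partners at ωB97M-V/def2-TZVP//B3LYP-D3(BJ)/def2-SVP in the gas phase lies 6.1 kcal/mol under the calculated value.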